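What could the forecaster see, and what could it not? It saw two drawn molecules, the ring they make, the list of bonds that change, and the method to be used. It saw no energy, no length, no bond order. The two molecules need names: partner A is `[CH2:8]=[C:7](C)[C:5](=[CH2:9])F`, which bears C5, C7, C8 and C9, and partner B is `C[CH:3]=[O:2]`, which bears O2 and C3. The whole step is `C[C:7](=[CH2:8])[C:5](F)=[CH2:9].C[CH:3]=[O:2]>>C[C:7]1=[C:5](F)[CH2:9][C@H:3](C)[O:2][CH2:8]1`. In the drawing C9-C3 forms and C8-O2 forms, so a six-membered ring with one oxygen closes. C5-C7 rises to a double bond. C9-C5 drops to a single bond, C7-C8 drops to a single bond, and C3-O2 drops to a single bond. C7 bears a methyl group, C5 bears the fluorine, and C3 bears a methyl group and a hydrogen.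

From that much, how did the reasoning go? The forecaster reasoned that an uncatalysed carbonyl group would be a poor match for a plain diene. It thought the empty orbital of the carbonyl would weigh mainly on C3, and it thought the carbon-oxygen double bond would be costly to open. The forecaster judged that the methyl group on C7 should help the diene only a little, and that the fluorine on C5 should change its reactivity only slightly. On the barrier, the forecaster argued that the price of bringing two molecules together would have to be added to the electronic climb. On the geometry, it expected the carbon-carbon contact to be the tighter of the two at the saddle point, with the carbon-oxygen contact expected to be the longer one. The forecaster concluded that both new bonds would still be partial there, so it expected a central transition state.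

What has to be known before anything else? Whether the saddle point is a proper one, and what it looks like. The optimised structure is exo, its reacting atoms form a ring of six, and it has a single imaginary frequency of 545i cm-1. How close have the two carbon atoms come? The geometry shows C9-C3 at 2.05 Å at the transition state. On this distance, the forecast of 2.05 Å for C9-C3 came out exactly right, which counts as a hit. And the oxygen end of the ring? There the same structure has C8-O2 at 2.04 Å. The forecast of 2.32 Å for C8-O2 came out 0.28 Å too long.

A length alone does not tell how much of a bond exists, and a measure is needed; by bond order is meant the Wiberg bond order in the IAO basis, by charge the IAO charge, at B3LYP-D3(BJ)/def2-SVP. By that measure C9-C3 has made 48% of its change in bond order at the transition state, and C8-O2 has made 35% of its change in bond order. The calculation adds that on average the two forming bonds stand at 42% of their change in bond order. Where on the path does that put the saddle point? The blind forecast that the transition state would be central holds: the saddle point is central.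

How is the course of the bond changes described? In the calculation, along the path the bonds change in one stage, with a synchronicity of 0.85 at the transition state. Does charge move between the molecules? It does: partner A has given up 0.20 e of charge at the transition state.

The remaining question is the height, and a height needs a convention: unless something else is named, an energy here is a free energy (harmonic, 1 atm) at ωB97M-V/def2-TZVP on geometries from B3LYP-D3(BJ)/def2-SVP in the gas phase, and a barrier is counted from the separated molecules. What does each molecule pay to reach its shape at the saddle point? Bending costs 26.3 kcal/mol of electronic energy to distort partner A into its transition-state shape at B3LYP-D3(BJ)/def2-SVP in the gas phase. The other molecule needs 14.7 kcal/mol of electronic energy to distort partner B into its transition-state shape at B3LYP-D3(BJ)/def2-SVP in the gas phase. Against these stands an electronic interaction energy of -19.2 kcal/mol between the two distorted partners at the transition state at B3LYP-D3(BJ)/def2-SVP in the gas phase. The electronic climb comes out as a 21.7 kcal/mol barrier in electronic energy above the separated molecules at B3LYP-D3(BJ)/def2-SVP in the gas phase. What is got back once the ring is closed? The step has a reaction energy in free energy (harmonic, 1 atm) between the separate, relaxed molecules of the two sides at ωB97M-V/def2-TZVP//B3LYP-D3(BJ)/def2-SVP in the gas phase that comes to -9.0 kcal/mol. And the free-energy climb, the quantity asked for? The computed path has a 41.6 kcal/mol barrier in free energy (harmonic, 1 atm) above the separated molecules at ωB97M-V/def2-TZVP//B3LYP-D3(BJ)/def2-SVP in the gas phase. As to that figure, the blind forecast of 37.0 kcal/mol for the barrier in free energy (harmonic, 1 atm) above the separated molecules at ωB97M-V/def2-TZVP//B3LYP-D3(BJ)/def2-SVP in the gas phase came out 4.6 kcal/mol too low.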